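Look at the two molecules as drawn, and you can read off most of the setting. The first is `c1ccc([C:2]2=[CH:6]C[CH:5]=[CH:3]2)cc1`, a five-membered ring with two double bonds, and the second is `O=[N+]([O-])[C:4]#[C:8]C(F)(F)F`, a carbon-carbon triple bond with a group on each end. Where do the groups sit? In the ring, a phenyl group stands on C2, and C2 is joined by a double bond to C6. That puts the phenyl group right beside one reacting end, C6. The other reacting end, C5, has C3 beside it, a carbon that carries a hydrogen. A methylene carbon links C5 and C6 across the ring. On the triple bond, the nitro group stands on C4 and the trifluoromethyl group stands on C8.

What has to happen? The ring ends C5 and C6 each take one carbon of the triple bond, and you can pair them in two ways. The para path runs like this: `c1ccc([C:2]2=[CH:6]C[CH:5]=[CH:3]2)cc1.O=[N+]([O-])[C:4]#[C:8]C(F)(F)F>>O=[N+]([O-])[C:4]1=[C:8](C(F)(F)F)[C@@H:6]2C[C@H:5]1[CH:3]=[C:2]2c1ccccc1`. Here C5-C4 forms and C6-C8 forms. The meta path swaps the partners: `c1ccc([C:2]2=[CH:6]C[CH:5]=[CH:3]2)cc1.O=[N+]([O-])[C:4]#[C:8]C(F)(F)F>>O=[N+]([O-])[C:4]1=[C:8](C(F)(F)F)[C@@H:5]2C[C@H:6]1[C:2](c1ccccc1)=[CH:3]2`. Here C5-C8 forms and C6-C4 forms. What do the two paths share? On both, C3-C2 rises to a double bond, C2-C6 drops to a single bond, C5-C3 drops to a single bond, and C4-C8 drops from a triple to a double bond. On both, the reacting atoms form a ring of six atoms at the transition state.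

What could one say from the drawing alone? The forecaster reasoned that the phenyl group on C2 would push the largest donor coefficient onto the neighbouring end, C6. It reasoned that the nitro group would withdraw from its own carbon and leave the largest acceptor coefficient on C8. The forecaster argued that big should match big, with C6 bonding to C8 and C5 bonding to C4. The meta pairing would then be a mismatch with a transition state lying higher. The forecaster expected that the para path would have the lower barrier.

Unless the sentence names something else, read every energy as electronic energy at ωB97M-V/def2-TZVP on geometries from B3LYP-D3(BJ)/def2-SVP in the gas phase and every barrier as measured from the separated molecules. On the two barriers, the blind forecast that the para path would have the lower barrier does not hold: the barrier in electronic energy above the separated molecules at ωB97M-V/def2-TZVP//B3LYP-D3(BJ)/def2-SVP in the gas phase on the para path, 2.2 kcal/mol, and that on the meta path, 1.7 kcal/mol, are about the same.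

Now follow each path to its transition state. The charges are IAO charges and the bond orders are of Wiberg's kind, in the IAO basis, at B3LYP-D3(BJ)/def2-SVP. The transition state is early in both paths. How far have the new bonds come on the para path? There, C5-C4 has covered 14% of the way to its product bond order at the para transition state, and C6-C8 has covered 32% of the way to its product bond order. At the meta transition state, C5-C8 and C6-C4 are about equally far along, and for the detail you turn to the meta path, where C5-C8 has covered 24% of the way to its product bond order at the meta transition state, and C6-C4 has covered 22% of the way to its product bond order. Set that beside the para path once more: at the para transition state, C6-C8 is further along than C5-C4.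

What about charge at these two saddle points? The two paths are about the same in the charge on C5 and the charge on C6, all at the transition state. On the carbons of the former triple bond, the para path shows C4 with a charge of 0.00 e at the para transition state and C8 with a charge of -0.09 e. The meta path shows C4 with a charge of 0.01 e at the meta transition state and C8 with a charge of -0.10 e.

How far apart do the two barriers lie, then? The barrier in electronic energy above the separated molecules at ωB97M-V/def2-TZVP//B3LYP-D3(BJ)/def2-SVP in the gas phase of the meta path and that of the para path lie 0.5 kcal/mol apart, which counts as about the same. The meta path and the para path lie too close to name a winner. And what of the step as a whole, from the starting molecules to each product? Here the reaction energy in electronic energy between the separate, relaxed molecules of the two sides at ωB97M-V/def2-TZVP//B3LYP-D3(BJ)/def2-SVP in the gas phase on the para path, -61.3 kcal/mol, and that on the meta path, -61.6 kcal/mol, are about the same. Finally, the barrier in electronic energy above the separated molecules at B3LYP-D3(BJ)/def2-SVP in the gas phase on the para path, -4.4 kcal/mol, and that on the meta path, -4.0 kcal/mol, are about the same.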